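A: How high is the barrier in this step?

B: Take the drawing first, a ketone beside a ruthenium hydride complex. `c1ccc(CCCCC[C:5](c2nc3ccccc3s2)=[O:4])cc1.[RuH2:3]<-1<-2(<-[P](C(C)C)(C(C)C)CC[NH:1]1CC[P]2(C(C)C)C(C)C)<-[C-]#[O+]>>c1ccc(CCCCC[C@H:5](c2nc3ccccc3s2)[O-:4])cc1.[RuH+:3]<-1<-2(<-[C-]#[O+])<-[P](CC[NH:1]1CC[P]2(C(C)C)C(C)C)(C(C)C)C(C)C`. A neural network potential named OrbMol v2 gave coordinates and energies.

A: What kind of step is this?

B: What happens here is a hydride transfer from ruthenium to a carbonyl carbon, which gives an ion pair.

A: What sits on the metal?

B: At the start Ru3 bears carbon monoxide and an amine pincer with two diisopropylphosphino arms. Ru3 also carries H3 and another hydride, and N1 carries H1. An arrow in the drawing is a bond whose two electrons come from the ligand.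

A: And the organic partner?

B: C5 carries O4, a benzothiazole ring and a chain that ends in a phenyl group.

A: Which atoms take part?

B: By the drawing, C5-H3 forms while Ru3-H3 breaks. In the end form, O4 carries the negative charge and Ru3 the positive charge.

A: The drawing leaves some questions open. Are the partners apart at the start?

B: At the start the two molecules lie together as a single complex.

A: Does H3 leave the metal completely at the end?

B: The drawing leaves it out, but at the end H3 is still held by Ru3 as well.

A: What happens to H1?

B: H1 stays on N1, and at the end it holds O4 in an ion pair, and its own move was not followed.

A: Where does this stand in the cycle?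

B: This is one step of the cycle, from a complex taken as already formed.

A: What can we say about the shape at the three points?

B: Bond lengths at the start and the end are left out, as too few were checked. Look at the moving hydrogen instead. C5-H3 is 1.69 Å at the transition state, and at the transition state Ru3-H3 measures 1.78 Å. The angle Ru3-H3-C5 is 148° in the transition state.

A: How do the carbonyl oxygen and the amine hydrogen stand there?

B: At the transition state O4···H1 comes to 1.77 Å, and at the saddle point N1-H1 comes to 1.03 Å. The angle N1-H1-O4 measures 166° in the transition structure. At the saddle point O4-C5 is 1.25 Å, and Ru3-N1 stands at 2.18 Å at the transition state.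

A: Now the energies. How were they obtained?

B: OrbMol v2 imitates ωB97M-V/def2-TZVPD, and a small network taught at that level on similar steps corrected its electronic energies.

A: Is anything left out of them?

B: Zero-point energy is left out of the electronic energies, and a hydrogen moves in this step.

A: Then back to my question. How high is it?

B: Numbers mean gas-phase electronic energy, counted from the starting form. The step climbs a 4.7 kcal/mol barrier. One conformer and arrangement of the partners was followed, and a lower one may exist.

A: Where does the step finish?

B: The step ends 3.6 kcal/mol below its start, with a return barrier of 8.3 kcal/mol.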